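`C[B:9](C)[C@@H:4]1[CH:6]=[CH:5][C:2](c2cccc(C#N)c2)=[CH:1]1`

Bonds to sort out here: B9-C6 has to be made and B9-C4 has to be broken, as drawn in `C[B:9](C)[C@@H:4]1[CH:6]=[CH:5][C:2](c2cccc(C#N)c2)=[CH:1]1>>C[B:9](C)[C@H:6]1[CH:4]=[CH:1][C:2](c2cccc(C#N)c2)=[CH:5]1`. The step drawn here, read from left to right, is a [1,5]-sigmatropic shift of a boryl group around a cyclopentadiene ring. The two sides of this step are mirror images of one molecule, which a drawing without stereo marks does not show: the step is degenerate. Now the reactant, piece by piece, for later me. It is a five-membered carbon ring, and going round it the atoms run C4, C6, C5, C2, C1 and back to C4. Two ring double bonds are drawn, C6-C5 and C2-C1, and the single bond C5-C2 links them. C4 is the one saturated ring carbon: it bears one hydrogen and the boron B9, and it has single bonds to its two ring neighbours, C6 and C1. B9 has three bonds in all, one to C4 and one to each of two methyl groups. C2 carries the only other substituent, a phenyl ring with a cyano group meta to the ring bond. C6, C5 and C1 each bear one hydrogen. So the boron starts on C4 and ends on the adjacent ring carbon C6. The ring bonds answer to that: C4-C1 rises to a double bond and C5-C2 rises to a double bond, while C6-C5 drops to a single bond and C2-C1 drops to a single bond. New in the product: C6 is the saturated ring carbon, bearing B9 and one hydrogen, and C4 keeps just its hydrogen. Both barriers are electronic energies in the gas phase, counted from the reactant at its lowest located minimum, on geometries from B3LYP-D3(BJ)/def2-SVP. +1.1 kcal/mol: by so much this step's barrier moves from M06-2X/def2-TZVP, 2.9 kcal/mol, to ωB97M-V/def2-TZVP, 4.0 kcal/mol. In its class, 92 steps computed alike, the same change comes to +0.9 kcal/mol in the median and to between +0.1 kcal/mol and +1.4 kcal/mol in eight of ten: this step lies inside that span. Take what M06-2X/def2-TZVP gives for the barrier of a next step computed alike, add the class's median, and the result estimates the ωB97M-V/def2-TZVP barrier within an allowance of 0.8 kcal/mol: among the steps counted the allowance covered eight of ten or more. This step's own barriers, 2.9 kcal/mol at M06-2X/def2-TZVP and 4.0 kcal/mol at ωB97M-V/def2-TZVP, differ by 1.1 kcal/mol; the sum comes to 3.8 kcal/mol with the median, 0.2 kcal/mol away: within the allowance. This step is not among the 92 steps counted.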